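What does this ring give up when it comes apart, and how high is the barrier for that?

The groups on the reacting atoms can be read straight off the drawing: `COCc1cccc(-[c:2]2[n:5][s:1][c:8](=O)[o:9]2)c1>>COCc1cccc([C:2]#[N+:5][S-:1])c1.O=[C:8]=[O:9]`.

The step drawn here, read from left to right, is a loss of carbon dioxide from a 1,3,4-oxathiazol-2-one to a nitrile sulfide.

Take the left side of the arrow. The reactant has a five-membered ring that holds C2, N5, S1, C8 and O9, and O9 is bonded to both C2 and C8. C2 is the ring atom that bears a carbon substituent: a benzene ring, which has a methoxymethyl group in the meta position relative to C2. The ring neighbours of C2 are N5 and O9. C8 is the carbonyl carbon of the ring: it bears an exocyclic oxygen, and its ring neighbours are S1 and O9. N5 and S1 bear no substituent at all, and each is bonded to its two ring neighbours alone. The ring therefore has one carbon flanked by nitrogen and oxygen and another flanked by sulfur and oxygen.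

Now the changes. Two bonds break, and both lie in the ring: C2-O9 breaks, and S1-C8 breaks. These two bonds share no atom, so the ring is cut into a piece of two atoms, C8 and O9, and a piece of three atoms, C2, N5 and S1. No new bond joins atoms that were apart in the reactant. C2-N5 rises to a triple bond, and C8-O9 rises to a double bond. S1 is now a terminal atom with a formal negative charge, N5 bears a formal positive charge, and C8 bears two doubly bonded oxygens in a free molecule of carbon dioxide. The benzene ring and the methoxymethyl group are drawn the same on both sides of the arrow.

Both barriers count from the reactant at its lowest located minimum, at B3LYP-D3(BJ)/def2-SVP, with geometries and harmonic frequencies of that level, as an ideal gas at 298.15 K and 1 atm; in this class one molecule passes through the saddle point.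

A Gibbs free energy of activation adds to the electronic barrier the changes in zero-point energy, thermal enthalpy and, times minus the temperature, entropy.

This reaction's barrier: 33.6 kcal/mol in electronic energy, 30.3 kcal/mol in free energy; the correction is -3.3 kcal/mol.

The entropy term alone comes to -1.8 kcal/mol: a single molecule keeps its translation and nearly all its rotation on the way to the saddle point.

Four in five of 197 counted reactions of the class show a correction from -4.0 kcal/mol to -2.9 kcal/mol, median -3.4 kcal/mol; here it lies inside that range.

Among these reactions a correction of -3.4 kcal/mol brought the electronic barrier to the one in free energy, within a margin of 0.6 kcal/mol, in at least four cases in five.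

Here: 33.6 kcal/mol less 3.4 kcal/mol leaves 30.2 kcal/mol, against 30.3 kcal/mol computed: 0.1 kcal/mol apart, inside the margin. This step's electronic barrier is better taken from ωB97M-V/def2-TZVP, which on the same geometries gives 41.2 kcal/mol.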